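Which bonds have to be made and broken in `O=C1CC[N+:9](=[CH2:5])[N-:7]1.CC(C)[C:6]#[CH:2]>>CC(C)[C:6]1=[CH:2][CH2:5][N:9]2CCC(=O)[N:7]21`? I read them off the labels. Two bonds form: C5-C2 and N7-C6. C5-N9 drops to a single bond. C2-C6 is drawn triple on the left and double on the right.

Now I check the ends. C5 is the methylene carbon on N9, and N9 carries the plus charge. N7 carries the minus charge and is bonded to the carbonyl carbon. C2 is the terminal alkyne carbon, with its hydrogen. C6 bears the isopropyl group. So the isopropyl-bearing carbon ends up bonded to N7. The product has two five-membered rings that share the bond between the two nitrogens, and both formal charges are gone.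

As drawn, from left to right, this step is a 1,3-dipolar cycloaddition of an azomethine imine to an alkyne.

I fix the ground under the numbers next. The saddle point and the minima on both sides were optimised at B3LYP-D3(BJ)/def2-SVP in gas phase. Every other level below is a single point on those structures. How high is the barrier at the level of the optimisation? How much energy does the step give off there? What does each other level give for these two quantities, and how far is each barrier from the first one?

Unless something else is named, an energy here is an electronic energy at B3LYP-D3(BJ)/def2-SVP in the gas phase and a barrier is counted from the separated molecules. The calculation gives a barrier of 2.7 kcal/mol at B3LYP-D3(BJ)/def2-SVP in the gas phase, in electronic energy, above the separated molecules. The step comes with a -63.1 kcal/mol reaction energy at B3LYP-D3(BJ)/def2-SVP in the gas phase, in electronic energy, between the separate, relaxed molecules of the two sides.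

I hold the functional and swap the basis set. That takes me to B3LYP-D3(BJ)/6-31G(d). Going from B3LYP-D3(BJ)/def2-SVP to B3LYP-D3(BJ)/6-31G(d)//B3LYP-D3(BJ)/def2-SVP, in electronic energy in the gas phase, lowers the barrier, counted from the separated molecules, by 1.1 kcal/mol. The number to write down is a barrier of 1.6 kcal/mol at B3LYP-D3(BJ)/6-31G(d)//B3LYP-D3(BJ)/def2-SVP in the gas phase, in electronic energy, above the separated molecules. I also write down a barrier of 10.9 kcal/mol at B3LYP-D3(BJ)/6-31G(d)//B3LYP-D3(BJ)/def2-SVP in the gas phase, in electronic energy, above the complex of the two partners. Keep basis-set superposition in mind: with a double-zeta basis, partners that sit close use each other's basis functions, so the complex and the saddle point both come out a few kcal/mol too low relative to the separated molecules. For the whole step, the calculation has a -62.4 kcal/mol reaction energy at B3LYP-D3(BJ)/6-31G(d)//B3LYP-D3(BJ)/def2-SVP in the gas phase, in electronic energy, between the separate, relaxed molecules of the two sides.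

Now I keep that basis set and swap the functional. That takes me to M06-2X/6-31G(d). Here I note a barrier of 4.4 kcal/mol at M06-2X/6-31G(d)//B3LYP-D3(BJ)/def2-SVP in the gas phase, in electronic energy, above the separated molecules. The step comes out with a -65.2 kcal/mol reaction energy at M06-2X/6-31G(d)//B3LYP-D3(BJ)/def2-SVP in the gas phase, in electronic energy, between the separate, relaxed molecules of the two sides. Going from B3LYP-D3(BJ)/def2-SVP to M06-2X/6-31G(d)//B3LYP-D3(BJ)/def2-SVP, in electronic energy in the gas phase, raises the barrier, counted from the separated molecules, by 1.7 kcal/mol.

One level remains, ωB97X-D/6-311+G(d,p), with a functional and a basis set of its own. I write down a barrier of 7.8 kcal/mol at ωB97X-D/6-311+G(d,p)//B3LYP-D3(BJ)/def2-SVP in the gas phase, in electronic energy, above the separated molecules. For the step I write down a -61.8 kcal/mol reaction energy at ωB97X-D/6-311+G(d,p)//B3LYP-D3(BJ)/def2-SVP in the gas phase, in electronic energy, between the separate, relaxed molecules of the two sides. Going from B3LYP-D3(BJ)/def2-SVP to ωB97X-D/6-311+G(d,p)//B3LYP-D3(BJ)/def2-SVP, in electronic energy in the gas phase, raises the barrier, counted from the separated molecules, by 5.1 kcal/mol.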